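Bonds to make and break, by atom label, starting from the drawing: `[N-:4]=[N+:8]=[O:7].CNC(=O)[CH:5]=[CH2:3]>>CNC(=O)[C@@H:5]1[N:4]=[N:8][O:7][CH2:3]1`. As drawn, from left to right, this step is a 1,3-dipolar cycloaddition of nitrous oxide to an alkene. New on the product side are O7-C3 and N4-C5. O7-N8 drops to a single bond, and C3-C5 drops to a single bond too; no bond is lost outright. On the left, nitrous oxide is a chain of three atoms: N4 at one end with a formal negative charge, N8 in the middle with a formal positive charge, O7 at the other end, and a double bond on each side of N8. The other molecule is an amide whose nitrogen bears a methyl group and one hydrogen. Its C3 is a methylene end, and its C5 holds one hydrogen and the carbonyl carbon. On the right stands a single molecule, a five-membered ring of two carbons, two nitrogens and one oxygen, running C5, N4, N8, O7, C3, with no formal charges. Its ring double bond joins N4 and N8. The amide group sits on C5, a stereocentre as drawn. Both levels are run on one set of geometries, from B3LYP-D3(BJ)/def2-SVP; electronic energies in the gas phase are used throughout; by reaction energy is meant the difference between the separate, relaxed molecules of the two sides. At B3LYP-D3(BJ)/def2-SVP this step's reaction energy is -8.3 kcal/mol; at ωB97M-V/def2-TZVP it is -12.0 kcal/mol, a shift of -3.7 kcal/mol. Over 152 counted steps of this class, shifts run from -6.2 kcal/mol to -3.9 kcal/mol in eight cases of ten, with a median of -5.0 kcal/mol; this step, one of those counted, lies over that span. As to a further step of the class, take 5.0 kcal/mol off its reaction energy at B3LYP-D3(BJ)/def2-SVP to estimate the one at ωB97M-V/def2-TZVP, with a margin of 1.2 kcal/mol (how far that span reaches from its median); the margin is on the shift between the two levels alone, not on how accurate either level is. Worked on this step, -8.3 kcal/mol less 5.0 kcal/mol makes -13.3 kcal/mol; the value computed at ωB97M-V/def2-TZVP is -12.0 kcal/mol, 1.3 kcal/mol away, outside the margin.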